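A: Begin at the reactant end of the path, with every bond as drawn: `C[N+:9](C)([O-:1])[CH2:6][CH2:2]C#N`. N9 carries two methyl groups, the oxide oxygen O1 and the methylene carbon C6. C6 is bonded to C2, and C2 bears the cyano group and the hydrogen H2.

B: And the products?

A: `C[N:9](C)[OH:1]` and `N#C[CH:2]=[CH2:6]`. Reading one side against the other, H2-O1 forms, H2-C2 breaks and C6-N9 breaks. C2-C6 rises to a double bond.

B: Count the atoms that take part.

A: O1, N9, C6, C2 and H2. At the transition state they form a ring of five atoms.

B: Then my questions. Do the hydrogen transfer and the loss of nitrogen from carbon go at once or in sequence? Where on the path does the transition state lie? How high is it?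

A: Some conventions come in here. For everything said about how far a bond has come, the bond orders are of Wiberg's kind, in the IAO basis and the charges are IAO charges. For the heights, energies are given in electronic energy at B3LYP-D3(BJ)/def2-SVP in the gas phase, unless something else is named, and a barrier is counted from the minimum at the reactant end of the path.

B: Start with the sequence.

A: The hydrogen sits between two atoms, and there along the path H2-C2 and H2-O1 change together. For the bond to nitrogen, along the path H2-O1 changes before C6-N9.

B: Where is the transition state in all this?

A: According to the calculation, the transition state lies at 29% of the stretch of the path in which the bonds change.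

B: And the height?

A: The calculation gives a barrier of 11.8 kcal/mol in electronic energy above the minimum at the reactant end of the path at B3LYP-D3(BJ)/def2-SVP in the gas phase. On the same geometry, the second method gives a barrier of 16.5 kcal/mol in electronic energy above the minimum at the reactant end of the path at ωB97M-V/def2-TZVP//B3LYP-D3(BJ)/def2-SVP in the gas phase.

B: Now walk me along the path beyond the top. I want to see where H2 sits and what holds C6 to N9.

A: Look at the middle of the stretch: at 50% of the stretch of the path in which the bonds change the electronic energy at B3LYP-D3(BJ)/def2-SVP in the gas phase is 9.2 kcal/mol above the minimum at the reactant end of the path, with H2-O1 at 1.02 Å (bond order 0.71), H2-C2 at 1.79 Å (0.14), C6-N9 at 1.92 Å (0.44).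

B: What is there to watch from here on?

A: The distance between C6 and N9, and whatever contact H2 keeps with C2. The bond from O1 to H2 is also worth reading again, against the hydroxylamine drawn as product.

B: Then go to the product end, where the two fragments are the ones drawn. What do the three bonds and the energy look like there?

A: By the calculation, at 99% of that stretch the energy is 3.1 kcal/mol, with H2-O1 at 0.98 Å (bond order 0.82), H2-C2 at 2.12 Å (0.04), C6-N9 at 2.38 Å (0.15).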